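`COC(=O)c1ccc([C@@:2]2(C(F)(F)F)[CH2:3][C:8](=O)[O:7]2)cc1`

What has to break and what has to be made at C3-C8, C2-O7, C3-C2 and O7-C8 in `COC(=O)c1ccc([C@@:2]2(C(F)(F)F)[CH2:3][C:8](=O)[O:7]2)cc1>>COC(=O)c1ccc([C:2](C(F)(F)F)=[CH2:3])cc1.O=[C:8]=[O:7]`?

As drawn, from left to right, this step is a loss of carbon dioxide from a beta-lactone ([2+2] cycloreversion to an alkene).

Which bonds go, and which are new? C3-C8 breaks, and C2-O7 breaks. C3-C2 rises to a double bond, and O7-C8 rises to a double bond. Each of these double bonds stands on a single bond already drawn in the reactant, and no pair of atoms that was apart in the reactant is joined in the products.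

What is the reactant? It is `COC(=O)c1ccc([C@@:2]2(C(F)(F)F)[CH2:3][C:8](=O)[O:7]2)cc1`, a single molecule with a four-membered ring. The ring runs from C2 through C3, C8 and O7 and closes back on C2.

What sits at the reacting atoms? C2 carries a trifluoromethyl group and a benzene ring, and it is drawn as a stereocentre of one defined configuration. The benzene ring bears a methyl ester group in the para position to C2. C3 is a methylene carbon with two hydrogens. C8 is a carbonyl carbon, with its second oxygen outside the ring. O7 is the ring oxygen, bonded to C2 and C8.

What stands on the product side? There are two molecules. One is the alkene `COC(=O)c1ccc([C:2](C(F)(F)F)=[CH2:3])cc1`, in which C3 is a methylene end and C2 is a trigonal carbon with no stereocentre drawn. The other is carbon dioxide, `O=[C:8]=[O:7]`, with C8 between O7 and the carbonyl oxygen of the reactant.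

The energies are electronic, in the gas phase; the geometries come from B3LYP-D3(BJ)/def2-SVP and stay the same at both levels; reaction energies are differences between the separate, relaxed molecules of the two sides.

The reaction energy of this step is -14.6 kcal/mol at B3LYP/def2-SVP, -10.4 kcal/mol at B3LYP-D3(BJ)/def2-SVP: a shift of +4.2 kcal/mol.

Among the 172 steps counted for this class, the shift has its median at +4.2 kcal/mol; +3.4 kcal/mol to +4.8 kcal/mol holds eight of ten; among those counted, this step lies inside that span.

For a further step in this class, the reaction energy at B3LYP-D3(BJ)/def2-SVP is estimated as the one at B3LYP/def2-SVP plus 4.2 kcal/mol, with a margin of 0.8 kcal/mol, as far as that span reaches from the median; what the margin covers is the shift's spread among the counted steps, not the error of either level.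

Worked on this step, -14.6 kcal/mol plus 4.2 kcal/mol makes -10.4 kcal/mol: the value at B3LYP-D3(BJ)/def2-SVP, to the tenth.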